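Let us take today's case from the drawings alone, so look at what sits on the reacting atoms. The first partner is `CC(C)[C:5]#[N+:7][O-:4]`. Its carbon C5 carries an isopropyl group and is drawn with a triple bond to N7, which bears a formal positive charge. N7 is bonded in turn to O4, which bears the formal negative charge. The other partner is `COC[CH:3]=[CH2:9]`. Here C3 is the inner carbon of the alkene and carries a methylene group that leads on to a methoxy group, while C9 is the unsubstituted methylene end.

What has to happen? The product is `COC[C@@H:3]1[C:5](C(C)C)=[N:7][O:4][CH2:9]1`, a ring of five atoms. C5-C3 forms and O4-C9 forms. C5-N7 drops to a double bond, and C3-C9 drops to a single bond. You can also read the orientation off the product: the carbon with the isopropyl group ends up joined to the carbon with the methoxymethyl group, and the oxygen ends up on the methylene end.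

That leaves things the drawings do not tell you. Where on the way does the transition state lie? How long are the two new bonds there? How high is the barrier? And is there any stop on the way?

Two conventions for you to note down, and then we walk. For the bonds, charges are IAO charges and bond orders are Wiberg bond orders in the IAO basis. For the energies, what follows is electronic energy at B3LYP-D3(BJ)/def2-SVP in the gas phase wherever nothing else is named, with each barrier counted from the complex of the two partners.

Start with the shape of the journey. In the calculation, the path has a single stage. At the transition state the reacting atoms form a ring of five atoms, namely C5, N7, O4, C9 and C3.

Now go to the top of the path and keep your eyes on the two gaps that are closing, the carbon-carbon one and the oxygen-carbon one. According to the computed path, at 38% of the stretch of the path in which the bonds change the electronic energy at B3LYP-D3(BJ)/def2-SVP in the gas phase is 16.7 kcal/mol above the complex of the two partners, with C5-C3 at 2.21 Å (bond order 0.31), O4-C9 at 2.26 Å (0.26). How is that position to be judged? By the calculation's own measure, judged by how far the bond changes have come, the transition state is early.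

How high is the climb, then? The path itself has a barrier in electronic energy above the complex of the two partners at B3LYP-D3(BJ)/def2-SVP in the gas phase that comes to 16.7 kcal/mol. A second treatment on the same geometries yields a barrier in electronic energy above the complex of the two partners at ωB97M-V/def2-TZVP//B3LYP-D3(BJ)/def2-SVP in the gas phase that comes to 19.6 kcal/mol.

You will ask how each new bond progresses beyond the top. For the carbon-carbon bond, C5-C3 reaches half of its change at 50% of the stretch of the path in which the bonds change. For the oxygen-carbon bond, O4-C9 reaches half of its change at 56% of that stretch.

Move on toward the product end. Look again at the same two distances and their bond orders, and check where the energy stands against the starting complex. Here at 75% of the stretch of the path in which the bonds change the electronic energy at B3LYP-D3(BJ)/def2-SVP in the gas phase is 2.3 kcal/mol below the complex of the two partners, with C5-C3 at 1.77 Å (bond order 0.81), O4-C9 at 1.89 Å (0.68).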